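`C[C:9]1=[C:5](F)[CH2:2][S:1](=O)(=O)[CH2:3]1>>C[C:9]([C:5](F)=[CH2:2])=[CH2:3].O=[S:1]=O`

`CC(C)[C:5]1=[C:9](C)[CH2:3][S:1](=O)(=O)[CH2:2]1>>CC(C)[C:5]([C:9](C)=[CH2:3])=[CH2:2].O=[S:1]=O`

Each of the two reactions drawn here, read from left to right, is a cheletropic loss of sulfur dioxide from a 3-sulfolene to a diene.

Same in both: the ring skeleton, the sulfonyl group and the methyl group on C9. Each reactant is a five-membered ring of one sulfur and four carbons. Going round the ring, for the fluoro member and the isopropyl member alike: S1 carries two oxygens and is bonded to the methylene carbons C2 and C3; C2 is bonded to C5, C3 is bonded to C9, and C5 and C9 share the ring's double bond. Both bonds to sulfur are lost: C2-S1 breaks and C3-S1 breaks. C2-C5 rises to a double bond, C9-C3 rises to a double bond, and C5-C9 drops to a single bond. No new bond forms between atoms that start out unbonded. The one group that is changed stands on C5: a fluorine atom in the fluoro member, an isopropyl group in the isopropyl member. C5 is next to C2, two bonds from S1, and has no bond to sulfur of its own. The products are sulfur dioxide and an open-chain diene whose four-carbon backbone runs C2, C5, C9, C3, with double bonds at both ends.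

Both media are asked on one set of geometries, optimised in the gas phase; the two barriers have one kind of zero: the reactant at its lowest located minimum; no lower barrier is named where the two lie within 1.0 kcal/mol; the barriers are told in electronic energy, all of them at B3LYP-D3(BJ)/def2-SVP.

In the gas phase, the fluoro member has a barrier of 20.0 kcal/mol and the isopropyl member one of 21.3 kcal/mol; the fluoro member's is the lower by 1.3 kcal/mol.

For the fluoro member the barrier in a conductor-like polarizable continuum model of acetonitrile is 20.9 kcal/mol, for the isopropyl member it is 23.2 kcal/mol: the fluoro member has the lower one, by 2.3 kcal/mol.

Between the gas phase and the conductor-like model of acetonitrile the two barriers move by +0.9 kcal/mol (the fluoro member) and +1.9 kcal/mol (the isopropyl member); the isopropyl member's barrier less the fluoro member's makes a gap of +1.3 kcal/mol before the change and of +2.3 kcal/mol after, a move of 1.0 kcal/mol.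

Among 397 counted pairs that 293 reactions of the class form, the same change of medium moves a barrier by 0.9 kcal/mol in the median and a pair's gap by 0.7 kcal/mol, sizes without sign; eight of ten gaps move by 1.5 kcal/mol or less; where the gap is called in the gas phase, in 225 pairs, the order holds in the conductor-like model of acetonitrile in 173, turns in 1 and is too close to call in 51; the count holds this pair too.

For a further pair of this class, the gap in the conductor-like model of acetonitrile is usually found within 1.5 kcal/mol of the gap in the gas phase; against a gap's 0.7 kcal/mol, a barrier's own median move is 0.9 kcal/mol: more, but not twice as much; the 1.5 kcal/mol comes from the spread of the gaps' moves and holds nothing of the error of the continuum model.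

With 1.0 kcal/mol, the move of this pair's gap lies within the 1.5 kcal/mol that eight of ten keep; the fluoro member has the lower barrier in the gas phase and in the conductor-like model of acetonitrile alike: the order holds.

How often such an estimate holds was counted on some computed cases of the class; for further cases it may hold less often.

B3LYP-D3(BJ)/def2-SVP puts the gas-phase barriers too low: on the same geometries ωB97M-V/def2-TZVP gives 33.9 kcal/mol for the fluoro member and 35.8 kcal/mol for the isopropyl member.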